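Look at the step on the board: `Brc1ccc([C@@H:2]2[CH:3]=[CH:5][O:8]2)cc1>>Brc1ccc(/[CH:2]=[CH:3]/[CH:5]=[O:8])cc1`. Which bonds have to be made and broken here? One bond breaks, O8-C2. Three others change their order: O8-C5 rises to a double bond, C3-C2 rises to a double bond, and C5-C3 drops to a single bond. Does a new connection appear between atoms that were apart? No: each pair joined in the product, C2 with C3, C3 with C5, C5 with O8, is already joined in the reactant.

Now read the two molecules. What is the one on the left? It holds a ring of four atoms, C2, C3, C5 and O8, with a single oxygen in it and a double bond between C3 and C5. And the one on the right? It is an open chain: an aldehyde, with C5 as the carbonyl carbon and O8 as its oxygen, joined through C3 to C2. The double bond between C3 and C2 is drawn trans, with the aryl group and the aldehyde group on opposite sides of it. The step drawn here, read from left to right, is a four-electron ring opening of a 2H-oxete.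

What does this step bear at its reacting atoms? C2 carries one hydrogen and a para-bromophenyl group, and you will see that group on C2 on both sides of the arrow. As drawn, C2 is a stereocentre in the reactant and a carbon of the double bond in the product. C3 and C5 carry one hydrogen each, in the reactant and in the product alike. O8 carries nothing beyond its bonds to the chain of reacting atoms: two single bonds on the left, one double bond to C5 on the right. The benzene ring stays as it is drawn, and the bromine stands on the ring carbon para to the link with C2, outside the four reacting atoms. So the one substituent of the step stands directly on the carbon at which O8-C2 breaks, while C5, the other carbon bonded to O8, bears a hydrogen. Where on the path from the left-hand structure to the right-hand one does the saddle point lie?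

Counted from the minimum at the reactant end of the path, the energies are electronic, at B3LYP-D3(BJ)/def2-SVP in the gas phase; how far a bond has come is measured by the share made of its change in Wiberg bond order from end to end of the path. 16.5 kcal/mol is the barrier, -33.2 kcal/mol the reaction energy. The saddle point in numbers: O8-C2 1.97 Å (bond order 0.50). 48%: so far the breaking bond has come at the saddle point; over 209 steps of the class, computed alike, the median is 48%, and the middle eight tenths run from 45% to 57%: this step lies inside that span. Up to a reaction energy of -27.6 kcal/mol, their median, these steps make up the more downhill half, with saddle points at a median of 48%; the other half at 50%: 2 points apart, the more downhill half the less far along, but step by step the tie is weak (a correlation of +0.23 between reaction energy and progress; under +0.50): in this class the two halves do not part clearly; this step is of the more downhill half. Three classes, computed alike and ordered by their median reaction energies, each with that median and, behind it, the median of how far the bonds have come at its saddle points: a 1,3-dipolar cycloaddition of a nitrile sulfide to an alkyne, 205 steps: -75.4 kcal/mol, 18%; this step's class, 209 steps: -27.6 kcal/mol, 48%; an electrocyclic ring opening of a cyclobutene, 210 steps: -9.5 kcal/mol, 45%. A next step of this step's class has 9 points to allow for around the class's median: eight of ten or more of its steps keep within that.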